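The azide `Clc1ccccc1[N:6]=[N+:2]=[N-:7]` carries a chlorinated aryl ring on N6, with the chlorine on the ring carbon next to the one that bears N6. The three nitrogens are linked in the order N6, N2, N7. N2 is the central nitrogen with the positive formal charge, and N7 is the terminal nitrogen with the negative one. The alkene `C/[CH:5]=[CH:1]/[N+](=O)[O-]` has a nitro group on C1 and a methyl group on C5, and each of these two carbons also holds one hydrogen. Two paths start from this pair, and in each of them two bonds form and C5-C1 drops to a single bond. Each product holds a five-membered ring of three nitrogens and two carbons. The nitro group stays on C1 and the methyl group on C5, and each ring keeps N2 between N6 and N7, drawn with a double bond to N7 and a single bond to N6. The nitro-bearing carbon at terminal nitrogen path is `Clc1ccccc1[N:6]=[N+:2]=[N-:7].C/[CH:5]=[CH:1]/[N+](=O)[O-]>>C[C@@H:5]1[N:6](c2ccccc2Cl)[N:2]=[N:7][C@H:1]1[N+](=O)[O-]`: here N6-C5 and N7-C1 are the new bonds, and the aryl-bearing N6 comes to stand beside the methyl-bearing C5. The nitro-bearing carbon at substituted nitrogen path is `Clc1ccccc1[N:6]=[N+:2]=[N-:7].C/[CH:5]=[CH:1]/[N+](=O)[O-]>>C[C@@H:5]1[N:7]=[N:2][N:6](c2ccccc2Cl)[C@H:1]1[N+](=O)[O-]`: here N6-C1 and N7-C5 are the new bonds, and the aryl-bearing N6 comes to stand beside the nitro-bearing C1. The fork lies in which carbon each end of the azide takes up.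

The forecaster reasoned that the nitro group on C1 would polarise the double bond and leave C5 as the end that a nucleophile would prefer. It mistook N7 for the most nucleophilic site of the azide, reasoning that the chlorinated ring would draw on the lone pair of N6, but the nucleophilic end of an azide is the substituted nitrogen, here N6. On that mistaken premise, the forecaster expected that N7 meeting C5 would suit this polarisation, and that N7 meeting C1 would work against it. The forecaster thought that the aryl ring beside the nitro group would cost that pairing something, but it judged that this cost would leave the supposed electronic preference standing. The forecaster expected that the nitro-bearing carbon at substituted nitrogen path would have the lower barrier, and it guessed a definite gap between the two.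

Here the level is ωB97M-V/def2-TZVP//B3LYP-D3(BJ)/def2-SVP in the gas phase, energies are told in electronic energy and a barrier is measured from the separated molecules, save where something else is named. The blind forecast that the nitro-bearing carbon at substituted nitrogen path would have the lower barrier does not hold: the barrier in electronic energy above the separated molecules at ωB97M-V/def2-TZVP//B3LYP-D3(BJ)/def2-SVP in the gas phase on the nitro-bearing carbon at substituted nitrogen path, 16.4 kcal/mol, is higher than that on the nitro-bearing carbon at terminal nitrogen path, 15.0 kcal/mol. On the size of the gap, the blind forecast of 2.5 kcal/mol for the gap by which the nitro-bearing carbon at substituted nitrogen path would lie below the other, both barriers taken in electronic energy above the separated molecules at ωB97M-V/def2-TZVP//B3LYP-D3(BJ)/def2-SVP in the gas phase, came out 3.9 kcal/mol too large. The nitro-bearing carbon at terminal nitrogen path is favoured over the nitro-bearing carbon at substituted nitrogen path, of the paths computed: the barrier in electronic energy above the separated molecules at ωB97M-V/def2-TZVP//B3LYP-D3(BJ)/def2-SVP in the gas phase of the nitro-bearing carbon at terminal nitrogen path lies 1.4 kcal/mol below that of the nitro-bearing carbon at substituted nitrogen path.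

Each saddle point can now be followed in turn. The next question is how far the new bonds have come at each of them, and the bond orders are of Wiberg's kind, in the IAO basis, at B3LYP-D3(BJ)/def2-SVP. One saddle point shows 2.06 Å for N6-C5 and 2.17 Å for N7-C1 at the transition state of the nitro-bearing carbon at terminal nitrogen path, and on average the two forming bonds stand at 37% of their change in bond order. The rival saddle point shows 2.11 Å for N6-C1 and 2.01 Å for N7-C5 at the transition state of the nitro-bearing carbon at substituted nitrogen path, and on average the two forming bonds stand at 38% of their change in bond order. Set side by side, the mean share of their change in bond order that the two forming bonds have made at the transition state of the nitro-bearing carbon at substituted nitrogen path, 38%, and that at the transition state of the nitro-bearing carbon at terminal nitrogen path, 37%, are about the same. The transition state is early in both paths. The balance between the two new bonds is a separate question: the synchronicity at the transition state of the nitro-bearing carbon at substituted nitrogen path, 0.83, is smaller than that at the transition state of the nitro-bearing carbon at terminal nitrogen path, 0.93. At the product end of the two paths, the reaction energy in electronic energy between the separate, relaxed molecules of the two sides at ωB97M-V/def2-TZVP//B3LYP-D3(BJ)/def2-SVP in the gas phase on the nitro-bearing carbon at substituted nitrogen path, -34.2 kcal/mol, is lower than that on the nitro-bearing carbon at terminal nitrogen path, -29.6 kcal/mol. For the level of the geometries, the barrier in electronic energy above the separated molecules at B3LYP-D3(BJ)/def2-SVP in the gas phase on the nitro-bearing carbon at substituted nitrogen path, 10.9 kcal/mol, and that on the nitro-bearing carbon at terminal nitrogen path, 10.5 kcal/mol, are about the same.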